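A forecaster working from the drawing alone could see the atoms, the bonds that change, the level of theory and the medium; it could see no number from the calculation. The reaction as drawn is `C[C:3]1=[C:2](c2ccccc2Cl)[CH2:1][N:7]=[N:8][CH2:4]1>>C[C:3]([C:2](c1ccccc1Cl)=[CH2:1])=[CH2:4].[N:7]#[N:8]`. As drawn, from left to right, this step is a retro-Diels-Alder loss of dinitrogen from a 3,6-dihydropyridazine to a diene. The ring of the reactant has six members, running C1, C2, C3, C4, N8 and N7. C2 carries the chlorophenyl group and C3 carries the methyl group. C2 and C3 are joined by a double bond, and N7 and N8 are joined by another. C1-N7 breaks and C4-N8 breaks, so N7 and N8 leave as dinitrogen. C1-C2 rises to a double bond and C3-C4 rises to a double bond. C2-C3 drops to a single bond, and N8-N7 rises to a triple bond. The carbon product keeps the chlorophenyl group on C2 and the methyl group on C3, with C1 and C4 as its two methylene ends.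

The forecaster reasoned that the driving force should be enormous. It argued that dinitrogen was an exceptionally stable fragment and that the carbon product was a diene conjugated with the aryl ring. A fragmentation with so strong a driving force should have a transition state resembling the reactant. The forecaster concluded that the transition state should be early. Both carbon-nitrogen bonds should then be stretched only moderately beyond a normal single bond. The forecaster mistakenly reasoned that the aryl group on C2 should delocalize the developing allylic character on the C1-C2 side; C2 is the middle carbon of that allyl unit, and a radical or charge does not spread into a group there. On that premise, C1-N7 should be stretched slightly further than C4-N8. For the height of the barrier, the forecaster assumed that loss of dinitrogen from rings of this type should need only mild heating. It reasoned that the entropy of forming two fragments should lower the free-energy barrier further.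

For the energies that follow, energies are given in free energy (low modes after Grimme, 1 atm) at ωB97M-V/def2-TZVP//B3LYP-D3(BJ)/def2-SVP in the gas phase, unless something else is named, and a barrier is counted from the reactant at its lowest located minimum. Over the whole step the calculation gives a reaction energy of -49.1 kcal/mol in free energy (low modes after Grimme, 1 atm) between the separate, relaxed molecules of the two sides at ωB97M-V/def2-TZVP//B3LYP-D3(BJ)/def2-SVP in the gas phase. The climb from the reactant comes out as a 12.8 kcal/mol barrier in free energy (low modes after Grimme, 1 atm) above the reactant at its lowest located minimum at ωB97M-V/def2-TZVP//B3LYP-D3(BJ)/def2-SVP in the gas phase. The blind forecast of 28.0 kcal/mol for the barrier in free energy (low modes after Grimme, 1 atm) above the reactant at its lowest located minimum at ωB97M-V/def2-TZVP//B3LYP-D3(BJ)/def2-SVP in the gas phase was 15.2 kcal/mol too high.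

The geometry starts from the reactant, which has C1-N7 at 1.49 Å at the reactant end of the path and C4-N8 at 1.50 Å. The saddle point has C1-N7 at 1.81 Å at the transition state. The forecast of 2.05 Å for C1-N7 was 0.24 Å too long. The opposite side of the ring has C4-N8 at 1.88 Å. The forecast of 1.97 Å for C4-N8 was 0.09 Å too long, which counts as a hit. C4-N8 at the transition state, 1.88 Å, is longer than C1-N7, 1.81 Å. The forecast that C1-N7 would be stretched further than C4-N8 does not hold.

The next question is how the electrons have moved, and here by bond order is meant the Wiberg bond order in the IAO basis, by charge the IAO charge, at B3LYP-D3(BJ)/def2-SVP. The two breaking bonds show C1-N7 with a bond order of 0.60 at the transition state and C4-N8 with a bond order of 0.56. The carbon skeleton shows C1-C2 with a bond order of 1.26, C3-C4 with a bond order of 1.29 and C2-C3 with a bond order of 1.48. The nitrogen pair has N8-N7 with a bond order of 2.36. The path runs in one stage, and along the path C4-N8 and C1-N7 change together. At the transition state, C4-N8 and C1-N7 are about equally far along, with a synchronicity of 0.95 at the transition state. C1-N7 stands at 38% of its change in bond order at the transition state, and C4-N8 stands at 42% of its change in bond order. The two breaking bonds have made 40% of their change in bond order on average. The blind forecast that the transition state would be early holds: this is an early transition state.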